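`C/[CH:3]=[CH:8]/[C:9](O)(O)[O:2][CH:5](C)O`

C9 carries two hydroxyl groups and is joined to the alkene carbon C8 and to O2. On the other side of O2 stands C5, which bears a methyl group, a hydroxyl group and H5. The other alkene carbon, C3, bears a methyl group. The step as drawn is `C/[CH:3]=[CH:8]/[C:9](O)(O)[O:2][CH:5](C)O>>C[C:5](O)=[O:2].C[CH:3]1[CH2:8][C:9]1(O)O`. Two bonds form, C8-H5 and C9-C3, and two break, H5-C5 and C9-O2. C5-O2 rises to a double bond and C3-C8 drops to a single bond, so the products are acetic acid and a three-membered ring with two hydroxyl groups on C9.

What should happen at these atoms? The forecaster reasoned that the two hydroxyl groups on C9 would stabilize positive charge there. C9-O2 should then loosen first, and ring closure and hydrogen transfer should come behind the transition state. The path was expected to run in two stages. The forecaster expected H5-C5 to change before C8-H5. The transition state should be central, with C9-O2 partly broken and the ring still open. The forecaster argued that closing a three-membered ring while moving a hydrogen would need charge separation in a neutral molecule, and that this would push the barrier up. It reasoned that the hydroxyl groups and the new carbonyl of the acid would keep the barrier from becoming extreme.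

Two conventions come next. Barriers are counted from the minimum at the reactant end of the path; unless something else is named they are given in electronic energy, in the gas phase, at B3LYP-D3(BJ)/def2-SVP. Bond orders are Wiberg bond orders in the IAO basis. How far does H5 stand from C8, and C3 from C9, near the start of the stretch? At 1% of the stretch of the path in which the bonds change the electronic energy at B3LYP-D3(BJ)/def2-SVP in the gas phase is 23.1 kcal/mol above the minimum at the reactant end of the path, with C8-H5 at 1.88 Å (bond order 0.05), C9-C3 at 2.52 Å (0.01), H5-C5 at 1.11 Å (0.87), C9-O2 at 1.57 Å (0.82).

How high is the climb? The calculation gives a 79.9 kcal/mol barrier in electronic energy above the minimum at the reactant end of the path at ωB97M-V/def2-TZVP//B3LYP-D3(BJ)/def2-SVP in the gas phase. Beside it stands a 66.8 kcal/mol barrier in electronic energy above the minimum at the reactant end of the path at B3LYP-D3(BJ)/def2-SVP in the gas phase. The blind forecast of 42.0 kcal/mol for the barrier in electronic energy above the minimum at the reactant end of the path at B3LYP-D3(BJ)/def2-SVP in the gas phase came out 24.8 kcal/mol too low.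

Where on the stretch does the transition state lie? The transition state lies at 41% of the stretch of the path in which the bonds change. The blind forecast that the transition state would be central holds: judged by how far the bond changes have come at the transition state, 58% on average (under 40% early, over 60% late), the transition state is central; the per cent of the stretch says where it lies on the way, which is another measure. The atoms to look at there are again H5 and C9. At 41% of the stretch of the path in which the bonds change the electronic energy at B3LYP-D3(BJ)/def2-SVP in the gas phase is 66.8 kcal/mol above the minimum at the reactant end of the path, with C8-H5 at 1.23 Å (bond order 0.65), C9-C3 at 2.37 Å (0.21), H5-C5 at 1.66 Å (0.23), C9-O2 at 2.01 Å (0.29). The blind forecast that hydrogen transfer would come behind the transition state does not hold: there H5 has already moved most of the way to C8. At 41% of that stretch the path is not yet at its end: the energy there lies 73.1 kcal/mol above the minimum at the product end of the path. The step has a reaction energy in electronic energy between the minima at the two ends of the path at B3LYP-D3(BJ)/def2-SVP in the gas phase that comes to -6.3 kcal/mol.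

Do the bonds change together or one after the other? Along the path C9-C3 lags behind C9-O2. Turning to H5, along the path C8-H5 changes before C9-C3, and along the path C9-C3 lags behind H5-C5. For the ring closure, C9-C3 is half changed at 64% of the stretch of the path in which the bonds change. The blind forecast that the path would run in two stages does not hold: along the path the bonds change in one stage. Of the two bonds to H5, the forecast that H5-C5 would change before C8-H5 along the path stays open: the calculation does not settle it.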